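Picture what the forecaster had on the desk: the drawn structures, the list of bonds that change, and the name of the method. What was missing? Every number of the calculation. So let us begin where it began, with the structures.

The reactant is `C[CH:4]([CH:9]=[CH2:6])[CH2:5][CH2:8]N`. You can read the step straight off the drawing. H8 sits on C8, the carbon that bears the amino group. C6 is the terminal carbon of the vinyl group. In the products `C/[CH:4]=[CH:9]\[CH3:6]` and `N[CH:8]=[CH2:5]`, the former H8 is bonded to C6. The bond C6-H8 forms, H8-C8 breaks, and C4-C5 breaks. C8-C5 rises to a double bond, C4-C9 rises to a double bond, and C6-C9 drops to a single bond. The reacting atoms form a ring of six atoms at the transition state.

How did the forecaster go from there to a barrier? The forecaster reasoned that the amino group on C8 would loosen the departing hydrogen and steady the growing enamine fragment. It reasoned that the methyl group on C4 would help the internal double bond, so the cost should come down somewhat. The forecaster argued that two sigma bonds have to be given up in one step against only partial return from the new pi bonds, so the barrier was expected to stay high.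

And the geometry? The forecaster pictured a fairly symmetric hydrogen shift, so H8-C8 should be clearly stretched. It thought that the cleavage of C4-C5 would be the most advanced coordinate, and that this bond should be strongly elongated. Weighing that cleavage against a hydrogen in mid-transfer, the forecaster judged that the transition state would be central.

Now to the computed saddle point, bond by bond. You find the departing hydrogen there, with H8-C8 at 1.10 Å at the reactant end of the path and H8-C8 at 1.46 Å at the transition state. On this length, the forecast of 1.40 Å for H8-C8 was 0.06 Å too short, which counts as a hit. What about the carbon skeleton? The optimised structures have C4-C5 at 1.55 Å at the reactant end of the path and C4-C5 at 2.10 Å at the transition state. The forecast of 2.15 Å for C4-C5 was 0.05 Å too long, which counts as a hit.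

How high is the climb? A convention comes before any energy: the level is B3LYP-D3(BJ)/def2-SVP in the gas phase and the energies are given in electronic energy, unless something else is named; a barrier is counted from the minimum at the reactant end of the path. The saddle point stands at a barrier of 52.3 kcal/mol in electronic energy above the minimum at the reactant end of the path at B3LYP-D3(BJ)/def2-SVP in the gas phase. For the energy, then, the blind forecast of 52.0 kcal/mol for the barrier in electronic energy above the minimum at the reactant end of the path at B3LYP-D3(BJ)/def2-SVP in the gas phase was 0.3 kcal/mol too low, which counts as a hit.

Where along the way does the saddle point lie? You need one definition here: bond orders are Wiberg bond orders in the IAO basis and charges are IAO charges. Over the ring, the three forming and breaking bonds have made 55% of their change in bond order on average at the transition state. The blind forecast that the transition state would be central holds: this is a central transition state.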